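`C[S@:7](=[O:6])[S:3][CH2:2]c1ccccc1Cl`

Note to self: start from the ring the reacting atoms make at the saddle point, five atoms, H2, C2, S3, S7 and O6. The step as drawn: `C[S@:7](=[O:6])[S:3][CH2:2]c1ccccc1Cl>>C[S:7][OH:6].Clc1ccccc1[CH:2]=[S:3]`. The step drawn here, read from left to right, is a syn elimination of a thiosulfinate over five centres, giving a thiocarbonyl compound and a sulfenic acid.

One molecule goes in. S7 is the sulfinyl sulfur: it carries a methyl group, a double bond to O6 and a single bond to S3, and the drawing fixes its configuration. S3 is the link between S7 and C2, a benzylic methylene carbon. C2 bears H2, a second hydrogen and a benzene ring, and the ring position next to the one bonded to C2 holds a chlorine.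

Now the changes, one end of the ring at a time. H2-C2 breaks and H2-O6 forms, with oxygen taking the hydrogen from carbon. S3-S7 breaks, and that cut separates the two products. C2-S3 rises to a double bond, which leaves S3 terminal and C2 with one hydrogen and the aryl ring. S7-O6 drops to a single bond, which makes O6 a hydroxyl oxygen on S7, and S7 now has just that oxygen and the methyl group.

The two barriers are taken from the reactant at its lowest located minimum; one level serves throughout, B3LYP-D3(BJ)/def2-SVP, for geometries and harmonic frequencies too; free energies are for an ideal gas at 1 atm, 298.15 K; in this class one molecule passes through the saddle point. The Gibbs free energy of activation is the electronic barrier plus the changes in zero-point energy and thermal enthalpy, plus the entropy term, which is minus the temperature times the change in entropy. For this step the calculation gives 15.8 kcal/mol in electronic energy and 12.1 kcal/mol in free energy: its correction is -3.7 kcal/mol. Among 96 steps of this class the correction runs from -4.1 kcal/mol to -2.8 kcal/mol in four cases of five, with -3.2 kcal/mol as its median; the step told here lies inside that range. The rule to carry over: electronic barrier less 3.2 kcal/mol gives the barrier in free energy, within 0.9 kcal/mol for at least four in five counted steps. What the median correction gives here, 12.6 kcal/mol, misses the computed 12.1 kcal/mol by 0.5 kcal/mol: inside the margin. The def2-SVP basis is too small for the bonds of oxidised sulfur. This step's electronic barrier is better taken from ωB97M-V/def2-TZVP, which on the same geometries gives 26.5 kcal/mol.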